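The bonds that have to break in `C[C:7]1=[C:2](c2ccc(Cl)cc2)[C@H:5]2CC[C@@H:8]1[C:3]2=[O:6]>>C[C:7]1=[CH:8]CC[CH:5]=[C:2]1c1ccc(Cl)cc1.[C-:3]#[O+:6]` are C5-C3 and C8-C3. The step drawn here, read from left to right, is a cheletropic loss of carbon monoxide from a cyclic ketone to a diene. The reactant `C[C:7]1=[C:2](c2ccc(Cl)cc2)[C@H:5]2CC[C@@H:8]1[C:3]2=[O:6]` is a bridged bicyclic ketone. Its carbon skeleton holds a six-membered ring, and a single carbonyl carbon spans that ring as a bridge. This bridge also closes two five-membered rings. The carbonyl carbon is C3, and its oxygen is O6. C3 is bonded to two carbons, C5 and C8, which are the bridgehead atoms. Each bridgehead carries one hydrogen, and each is a stereocentre as drawn. Two links join C5 and C8 apart from the bridge. One is a saturated chain of two methylene groups. The other runs through C2 and C7, which share the double bond of the reactant. C2 is bonded to C5 and bears a para-chlorophenyl group. C7 is bonded to C8 and bears a methyl group. The aryl group thus stands next to C5, and the methyl group stands next to C8. The chlorine sits at the para position of the phenyl ring, away from the atoms that react.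

Two bonds break in this step: C5-C3 and C8-C3. No connection appears between atoms that were apart in the reactant. The remaining changes are changes of bond order. C5-C2 rises to a double bond. C7-C8 rises to a double bond. C2-C7 drops to a single bond. C3-O6 rises to a triple bond. C3 and O6 leave as carbon monoxide, `[C-:3]#[O+:6]`, drawn with a formal negative charge on C3 and a formal positive charge on O6. One molecule thus gives two. The other product is the diene `C[C:7]1=[CH:8]CC[CH:5]=[C:2]1c1ccc(Cl)cc1`, whose six-membered ring holds two double bonds joined through a single bond. In this diene, C2 keeps the aryl group and C7 keeps the methyl group, while C5 and C8 are the ring carbons that each carry one hydrogen. The two methylene groups stay between C5 and C8, and the drawn product has no stereocentre.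

How far a bond has come means the share that it has made of its change in Wiberg bond order between the path's two ends; energies are electronic, at B3LYP-D3(BJ)/def2-SVP, in the gas phase, counted from the minimum at the reactant end of the path. The barrier comes to 37.6 kcal/mol, the reaction energy to +10.4 kcal/mol. The saddle point in numbers: C5-C3 2.11 Å (bond order 0.39) and C8-C3 2.10 Å (bond order 0.40). The 333 steps of its class, computed alike, have a median of 58% for how far the two breaking bonds have come at the saddle point, and eight of ten lie between 56% and 60%; here it is 57% on the mean: this step lies at the lower edge of that span, within a point of its end. Of these steps the half with a reaction energy of +28.4 kcal/mol or under has its saddle points at a median of 57%, the other half at 58%: within a point of each other: in this class the two halves do not part; this step is of the less uphill half. Beside two other classes computed alike, from the most downhill on, each with its median reaction energy and the median of how far the bonds have come at its saddle points: 67 steps of the kind a diimide reduction of an alkyne: -89.5 kcal/mol, 15%; 174 steps of the kind a 6 pi electrocyclic ring closure: -22.7 kcal/mol, 40%; this step's own class, 333 steps: +28.4 kcal/mol, 58%. Eight of ten or more of the steps of this step's class keep within 2 points of its median; allow for as much on a next step of the class.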